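`CCC(=O)[N-:5][N+:1](C)=[CH2:6].COC(=O)[CH:4]=[CH2:8]>>CCC(=O)[N:5]1[N:1](C)[CH2:6][CH2:8][C@H:4]1C(=O)OC`

`CCC(=O)[N-:5][N+:1](C)=[CH2:6].CC(=O)O[CH:4]=[CH2:8]>>CCC(=O)[N:5]1[N:1](C)[CH2:6][CH2:8][C@H:4]1OC(C)=O`

One class holds both reactions shown: taken from left to right as drawn, either one is a 1,3-dipolar cycloaddition of an azomethine imine to an alkene.

One group on C4 of the alkene separates the two drawings: the methoxycarbonyl member has a methoxycarbonyl group there, joined to C4 through its carbonyl carbon, and the acetoxy member has an acetoxy group, joined to C4 through an oxygen. The left-hand side of each reaction holds two separate molecules. One is the azomethine imine, the same in both members: a propanoyl group on the negatively charged N5, which is bonded to the positively charged N1; N1 carries a methyl group and is doubly bonded to the methylene carbon C6. The other is the alkene, with C4 doubly bonded to the methylene carbon C8. The right-hand side holds one molecule with a five-membered ring of N5, N1, C6, C8 and C4, and no formal charges. Two new bonds stand in it, C6-C8 and N5-C4. C6-N1 drops to a single bond, and C8-C4 drops to a single bond. The changed group sits directly on an atom whose bonds change: on C4 of the alkene on the left, and on C4 of the ring on the right, where that carbon is bonded to N5.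

Only the level changes; the reaction energies stay electronic and in the gas phase; lower means more negative or less positive, and a lower member is named only where the two differ by more than 1.0 kcal/mol; the structures of reactants and products were optimised once, at B3LYP-D3(BJ)/def2-SVP, and both levels use them; either member's reaction energy is a difference between the separate, relaxed molecules of the two sides: right-hand side less left-hand side.

For the reaction energy at B3LYP/def2-SVP the calculation returns -39.0 kcal/mol for the methoxycarbonyl member and -42.4 kcal/mol for the acetoxy member: the acetoxy member is lower in reaction energy by 3.4 kcal/mol.

Taken at B3LYP-D3(BJ)/def2-SVP, the reaction energy is -47.8 kcal/mol in the methoxycarbonyl member's case and -50.6 kcal/mol in the acetoxy member's: the acetoxy member is lower in reaction energy by 2.8 kcal/mol.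

The acetoxy member's reaction energy less the methoxycarbonyl member's equals the energy of an exchange on paper, in which the acetoxy member's reaction runs forwards and the methoxycarbonyl member's backwards.

Between B3LYP/def2-SVP and B3LYP-D3(BJ)/def2-SVP the shifts in reaction energy are -8.8 kcal/mol for the methoxycarbonyl member, -8.2 kcal/mol for the acetoxy member; the difference was -3.4 kcal/mol and becomes -2.8 kcal/mol: a change of 0.6 kcal/mol.

In this class, where 113 pairs of 146 reactions are counted, a pair's difference changes by a median of 0.6 kcal/mol, against 8.4 kcal/mol for a reaction energy alone, both as sizes; in eight pairs out of ten the change is 1.3 kcal/mol or less; a lower member is named at B3LYP/def2-SVP in 79 pairs; at B3LYP-D3(BJ)/def2-SVP that member stays lower in 70, gives way in 1, and the call is too close in 8; this pair was itself counted.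

For a pair of the class that was not counted, carry the difference at B3LYP/def2-SVP over unchanged; eight times out of ten the difference at B3LYP-D3(BJ)/def2-SVP lies within 1.3 kcal/mol of that; the lower member stays the lower in 70 of 79 pairs that can be ranked; one reaction energy alone shifts by 8.4 kcal/mol in the median, at least double the 0.6 kcal/mol of a difference; the 1.3 kcal/mol reflects how the differences scatter, not how accurate either level is.

In this pair the difference changes by 0.6 kcal/mol, within the rule's 1.3 kcal/mol; at B3LYP/def2-SVP as at B3LYP-D3(BJ)/def2-SVP, the lower reaction energy belongs to the acetoxy member.

How often such an estimate holds was counted on some computed cases of the class; for further cases it may hold less often.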